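Student: How high is the barrier when `C=[CH:2][C:6](C)(C#N)[CH2:7][O:3]C` splits into `C=C(C)C#N` and `C=COC`, and what does the transition state look like?

Tutor: Let us begin where a forecaster began who saw only the structures. The forecaster thought at once of the ring that the reacting atoms make. It reasoned that four atoms in a cycle would give poor orbital overlap, and that such a step should carry a high price in a neutral molecule with no help from outside. The forecaster reasoned further that the substituents should ease the climb. The cyano group on C6 was expected to steady negative character there. The vinyl group at C2 was expected to let the other end delocalise, but that was a mistake, since C2 is itself a vinyl carbon and has no allylic delocalisation. The oxygen O3 was expected to offer a lone pair to C2. From this the forecaster concluded that the barrier would come below that of a pure hydrocarbon shift of the same kind, yet would stay high. On the balance of bonds, the forecaster judged that the step would be close to thermoneutral or somewhat costly, so that the transition state should stand near the middle of the path. It pictured both bonds to oxygen as stretched at that point, and it expected the new one to be only partly made.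

Before we go to the numbers, read the drawn structures with me. In the labelled form `C=[CH:2][C:6](C)(C#N)[CH2:7][O:3]C`, C6 is the quaternary carbon that bears the methyl group, the cyano group, the vinyl carbon C2 and the methylene carbon C7. C7 carries the methoxy oxygen O3. On the way to the products C2-C6 breaks and O3-C7 breaks, while C2-O3 forms, and C6-C7 rises to a double bond. The atoms C2, C6, C7 and O3 close the four-membered ring of the transition state.

Now the geometry, starting with the bond that is made. The optimised saddle point has a C2-O3 distance of 1.60 Å at the transition state, and the vinyl ether ends with a C2-O3 distance of 1.35 Å at the product end of the path. The blind forecast of 2.00 Å for C2-O3 at the transition state was 0.40 Å too long. Next comes the other bond to oxygen. It starts with an O3-C7 distance of 1.39 Å at the reactant end of the path and stands at an O3-C7 distance of 1.56 Å at the transition state. On this length, the forecast of 1.90 Å for O3-C7 was 0.34 Å too long. The carbon-carbon bond has a C2-C6 distance of 1.52 Å at the reactant end of the path and a C2-C6 distance of 2.12 Å at the transition state.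

How far has each bond changed? A word on the measure: charges are IAO charges and bond orders are Wiberg bond orders in the IAO basis, at B3LYP-D3(BJ)/def2-SVP. By that measure C2-O3 has covered 60% of the way to its product bond order at the transition state, and C2-C6 has covered 61% of the way to its product bond order. For the remaining bond, O3-C7 has covered 28% of the way to its product bond order. The calculation also finds that on average the three forming and breaking bonds stand at 50% of their change in bond order. As to where the saddle point lies on the path, the blind forecast that the transition state would be central holds: this is a central transition state.

That leaves your question about the height. The convention comes before it: energies are given in electronic energy at ωB97M-V/def2-TZVP//B3LYP-D3(BJ)/def2-SVP in the gas phase, unless something else is named, and a barrier is counted from the minimum at the reactant end of the path. The two ends of the path are separated by a reaction energy in electronic energy between the minima at the two ends of the path at ωB97M-V/def2-TZVP//B3LYP-D3(BJ)/def2-SVP in the gas phase that comes to 13.4 kcal/mol. The climb itself comes out as an 82.7 kcal/mol barrier in electronic energy above the minimum at the reactant end of the path at ωB97M-V/def2-TZVP//B3LYP-D3(BJ)/def2-SVP in the gas phase. The blind forecast of 62.0 kcal/mol for the barrier in electronic energy above the minimum at the reactant end of the path at ωB97M-V/def2-TZVP//B3LYP-D3(BJ)/def2-SVP in the gas phase was 20.7 kcal/mol too low.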